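Let us begin at the board with `O=[S:3]1(=O)[CH2:9][CH:8]=[C:7](F)[C@H:6]1c1ccccc1`, a five-membered ring closed through S3. S3 carries two oxygens and is bonded to C6 and C9. C6 bears a phenyl group and one hydrogen, while C9 is a plain methylene end. C7, next to C6, bears the fluorine and is double-bonded to C8.

Written out with its labels, the reaction on the board is `O=[S:3]1(=O)[CH2:9][CH:8]=[C:7](F)[C@H:6]1c1ccccc1>>O=[S:3]=O.F/[C:7]([CH:8]=[CH2:9])=[CH:6]/c1ccccc1`.

As drawn, from left to right, this step is a cheletropic loss of sulfur dioxide from a 3-sulfolene to a diene.

Reading the two sides, we see that C6-S3 and C9-S3 break. C7-C6 rises to a double bond, C9-C8 rises to a double bond, and C8-C7 drops to a single bond.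

What would one expect from these structures? The forecaster reasoned that benzylic conjugation would stabilise radical-like or partial charge character at C6 as C6-S3 stretches. The barrier should then sit somewhat below that of the unsubstituted ring. The forecaster judged that two carbon-sulfur bonds would be traded for sulfur dioxide and a conjugated diene. That trade should run downhill in electronic energy, and phenyl conjugation and fluoroalkene stabilisation in the product should each add to it.

Now we need a convention for the energies: barriers are counted from the reactant at its lowest located minimum; unless something else is named they are given in electronic energy, in the gas phase, at ωB97M-V/def2-TZVP//B3LYP-D3(BJ)/def2-SVP.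

For the saddle point, the calculation gives a 33.6 kcal/mol barrier in electronic energy above the reactant at its lowest located minimum at ωB97M-V/def2-TZVP//B3LYP-D3(BJ)/def2-SVP in the gas phase.

The blind forecast of 30.0 kcal/mol for the barrier in electronic energy above the reactant at its lowest located minimum at ωB97M-V/def2-TZVP//B3LYP-D3(BJ)/def2-SVP in the gas phase was 3.6 kcal/mol too low.

Let us now walk through the kinds of energy. Zero-point energy is the vibrational energy that a molecule keeps even in its lowest vibrational state. With that term in place, we have a 31.4 kcal/mol barrier in electronic energy with zero-point energy above the reactant at its lowest located minimum at ωB97M-V/def2-TZVP//B3LYP-D3(BJ)/def2-SVP in the gas phase.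

Enthalpy comes next, with a 31.8 kcal/mol barrier in enthalpy above the reactant at its lowest located minimum at ωB97M-V/def2-TZVP//B3LYP-D3(BJ)/def2-SVP in the gas phase.

Moving on to free energy, we write a 31.1 kcal/mol barrier in free energy (harmonic, 1 atm) above the reactant at its lowest located minimum at ωB97M-V/def2-TZVP//B3LYP-D3(BJ)/def2-SVP in the gas phase.

Treating the low modes after Grimme brings us to a 30.9 kcal/mol barrier in free energy (low modes after Grimme, 1 atm) above the reactant at its lowest located minimum at ωB97M-V/def2-TZVP//B3LYP-D3(BJ)/def2-SVP in the gas phase.

The standard state is the remaining setting on our list. The harmonic treatment gives a 31.1 kcal/mol barrier in free energy (harmonic, 1 M) above the reactant at its lowest located minimum at ωB97M-V/def2-TZVP//B3LYP-D3(BJ)/def2-SVP in the gas phase, and the Grimme treatment gives a 30.9 kcal/mol barrier in free energy (low modes after Grimme, 1 M) above the reactant at its lowest located minimum at ωB97M-V/def2-TZVP//B3LYP-D3(BJ)/def2-SVP in the gas phase.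

We can also ask where the count begins. The minimum at the reactant end of the path is a starting point of its own, and from there we read a 33.5 kcal/mol barrier in electronic energy above the minimum at the reactant end of the path at ωB97M-V/def2-TZVP//B3LYP-D3(BJ)/def2-SVP in the gas phase.

Where does the step lead?

We find an 11.8 kcal/mol reaction energy in electronic energy between the minima at the two ends of the path at ωB97M-V/def2-TZVP//B3LYP-D3(BJ)/def2-SVP in the gas phase.

We also have a -0.8 kcal/mol reaction energy in electronic energy between the minima at the two ends of the path at B3LYP-D3(BJ)/def2-SVP in the gas phase.

The separated products give a 13.2 kcal/mol reaction energy in electronic energy between the separate, relaxed molecules of the two sides at ωB97M-V/def2-TZVP//B3LYP-D3(BJ)/def2-SVP in the gas phase.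

The blind forecast of -6.0 kcal/mol for the reaction energy in electronic energy between the separate, relaxed molecules of the two sides at ωB97M-V/def2-TZVP//B3LYP-D3(BJ)/def2-SVP in the gas phase was 19.2 kcal/mol too low.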